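Student: If I quote a barrier for this rearrangement, how far does the number depend on the level I name?

Tutor: Begin with the ring of atoms in which the bonds change. In `CC(C)(C)[C:9]([N:7](C)[CH2:6][CH:5]=[CH2:1])=[CH2:8]` follow the chain C1, C5, C6, N7, C9, C8. It is open in the drawn molecule: C1 is one methylene end and C8 is the other, and the two are not bonded. At the saddle point the reacting atoms form a ring of six atoms, and its shape is a chair. Now read the changes round that ring. C8-C1 forms. N7-C6 breaks. C9-N7 rises to a double bond, and so does C6-C5. C8-C9 drops to a single bond, and C5-C1 drops to a single bond as well. One bond forms, one breaks, and the double bonds change places. The outcome is `CC(C)(C)/[C:9](=[N:7]/C)[CH2:8][CH2:1][CH:5]=[CH2:6]`, in which the nitrogen atom keeps its methyl group and C9 keeps its tert-butyl group.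

The saddle point and the minima on both sides were optimised at B3LYP-D3(BJ)/def2-SVP. Every other level named below is a single point on those geometries. That leaves open questions. What does going to each of the other levels do to the barrier? And how high is the barrier at each of them?

A convention comes before any energy: what follows is electronic energy at B3LYP-D3(BJ)/def2-SVP in the gas phase wherever nothing else is named, with each barrier counted from the reactant at its lowest located minimum.

Take the shifts one level after another. Set against B3LYP-D3(BJ)/def2-SVP, M06-2X/def2-TZVP//B3LYP-D3(BJ)/def2-SVP raises the barrier, counted from the reactant at its lowest located minimum, by 3.8 kcal/mol, both in electronic energy in the gas phase. Next comes a second single point on the same geometries: set against B3LYP-D3(BJ)/def2-SVP, ωB97X-D/6-311+G(d,p)//B3LYP-D3(BJ)/def2-SVP raises the barrier, counted from the reactant at its lowest located minimum, by 4.9 kcal/mol, both in electronic energy in the gas phase. For the last of the three, set against B3LYP-D3(BJ)/def2-SVP, ωB97X-D/def2-TZVP//B3LYP-D3(BJ)/def2-SVP raises the barrier, counted from the reactant at its lowest located minimum, by 5.3 kcal/mol, both in electronic energy in the gas phase.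

Now the barriers themselves, in the same order of levels. For this chair saddle point, the barrier in electronic energy above the reactant at its lowest located minimum in the gas phase, always with the saddle point and the minima on both sides as optimised at B3LYP-D3(BJ)/def2-SVP, comes to 32.0 kcal/mol at B3LYP-D3(BJ)/def2-SVP, 35.8 kcal/mol at M06-2X/def2-TZVP, 37.0 kcal/mol at ωB97X-D/6-311+G(d,p) and 37.3 kcal/mol at ωB97X-D/def2-TZVP.

The reaction energies remain, and they get a paragraph of their own. What does the change from reactant to product come to at the geometry's own level? There the calculation finds a -11.5 kcal/mol reaction energy in electronic energy between the separate, relaxed molecules of the two sides at B3LYP-D3(BJ)/def2-SVP in the gas phase. The single points then give a -11.5 kcal/mol reaction energy in electronic energy between the separate, relaxed molecules of the two sides at M06-2X/def2-TZVP//B3LYP-D3(BJ)/def2-SVP in the gas phase. After that stands a -13.4 kcal/mol reaction energy in electronic energy between the separate, relaxed molecules of the two sides at ωB97X-D/6-311+G(d,p)//B3LYP-D3(BJ)/def2-SVP in the gas phase. The list closes with a -13.4 kcal/mol reaction energy in electronic energy between the separate, relaxed molecules of the two sides at ωB97X-D/def2-TZVP//B3LYP-D3(BJ)/def2-SVP in the gas phase.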